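I start with what is drawn. The dipole `CC(=O)[C:6]#[N+:7][O-:1]` has an acetyl group on C6, and C6 is joined to N7, which bears O1. The alkene `C1CC1[CH:2]=[CH2:5]` carries a cyclopropyl ring on C2, while C5 is a plain methylene end. The product is `CC(=O)[C:6]1=[N:7][O:1][CH2:5][C@H:2]1C1CC1`. C6-C2 forms. O1-C5 forms. C2-C5 drops to a single bond, and C6-N7 drops from a triple to a double bond. The reacting atoms C6, N7, O1, C5 and C2 make a ring of five atoms at the saddle point.

How high is the climb? The forecaster reasoned that the acetyl group would make the dipole more electrophilic. It thought that the cyclopropyl group would give the alkene a weak push. The forecaster judged that the alkene has no strong donor, so that the saddle point should carry little polarisation. It therefore expected a barrier at the low end of what such additions usually need. For the energy of reaction, the forecaster argued that two pi bonds would be traded for two sigma bonds in an unstrained ring. It expected extra stabilisation from conjugation of the new double bond with the acetyl group.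

Now I need an energy, and a convention comes with it: barriers are counted from the separated molecules; unless something else is named they are given in electronic energy, in the gas phase, at ωB97M-V/def2-TZVP//B3LYP-D3(BJ)/def2-SVP. At the saddle point I find an 11.5 kcal/mol barrier in electronic energy above the separated molecules at ωB97M-V/def2-TZVP//B3LYP-D3(BJ)/def2-SVP in the gas phase. The blind forecast of 12.0 kcal/mol for the barrier in electronic energy above the separated molecules at ωB97M-V/def2-TZVP//B3LYP-D3(BJ)/def2-SVP in the gas phase lies 0.5 kcal/mol over the calculated value and counts as a hit. The two sides of the equation are linked by a reaction energy in electronic energy between the separate, relaxed molecules of the two sides at ωB97M-V/def2-TZVP//B3LYP-D3(BJ)/def2-SVP in the gas phase that comes to -53.1 kcal/mol. On that quantity, the blind forecast of -40.0 kcal/mol for the reaction energy in electronic energy between the separate, relaxed molecules of the two sides at ωB97M-V/def2-TZVP//B3LYP-D3(BJ)/def2-SVP in the gas phase lies 13.1 kcal/mol over the calculated value.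

One saddle point, several numbers. I walk through the kinds of energy. Zero-point energy comes next: going from electronic energy to electronic energy with zero-point energy at B3LYP-D3(BJ)/def2-SVP in the gas phase moves the barrier, counted from the separated molecules, by 0.8 kcal/mol, which counts as about the same. Then enthalpy: going from electronic energy to enthalpy at B3LYP-D3(BJ)/def2-SVP in the gas phase moves the barrier, counted from the separated molecules, by 0.3 kcal/mol, which counts as about the same. Then the step to free energy: going from electronic energy to free energy (harmonic, 1 atm) at B3LYP-D3(BJ)/def2-SVP in the gas phase raises the barrier, counted from the separated molecules, by 13.6 kcal/mol. The soft vibrations need care. After Grimme, each vibration's entropy is placed between that of a harmonic oscillator and that of a free rotor, nearer the rotor the softer the vibration, while zero-point energy and enthalpy stay harmonic. With that treatment, going from electronic energy to free energy (low modes after Grimme, 1 atm) at B3LYP-D3(BJ)/def2-SVP in the gas phase raises the barrier, counted from the separated molecules, by 14.1 kcal/mol. I change the standard state as well and arrive at a 23.7 kcal/mol barrier in free energy (low modes after Grimme, 1 M) above the separated molecules at ωB97M-V/def2-TZVP//B3LYP-D3(BJ)/def2-SVP in the gas phase.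

Next question: from where do I count? The two partners can form a complex. From that zero the same saddle point stands as a 17.6 kcal/mol barrier in electronic energy above the complex of the two partners at ωB97M-V/def2-TZVP//B3LYP-D3(BJ)/def2-SVP in the gas phase. For the distance between the two zeros at the level of the geometry, counted from the complex of the two partners the barrier in electronic energy at B3LYP-D3(BJ)/def2-SVP in the gas phase is 8.0 kcal/mol higher than counted from the separated molecules. Keep basis-set superposition in mind: with a double-zeta basis, partners that sit close use each other's basis functions, so the complex and the saddle point both come out a few kcal/mol too low relative to the separated molecules.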